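I keep looking at this step, `CN1[CH2:9][CH:4]=[C:6](c2ccoc2)[CH2:8]1>>Cn1[cH:9][cH:4][c:6](-c2ccoc2)[cH:8]1.[H][H]`: which bonds change, and how high is the barrier?

Let us begin with what the drawing alone tells you about the atoms that react. The ring has five members: the nitrogen, C9, C4, C6 and C8. A methyl group sits on the nitrogen, and the nitrogen is bonded to both C9 and C8. Each of those two carbons is a methylene end of the ring and carries two hydrogens; the ones that leave are here called H9 on C9 and H8 on C8. C4 carries a single hydrogen and is joined to C6 by the double bond of the ring. The furan ring sits on C6, and C4 has no group of that kind.

Now compare the two sides of the arrow. On the right stand a five-membered ring, `Cn1[cH:9][cH:4][c:6](-c2ccoc2)[cH:8]1`, and a hydrogen molecule, `[H][H]`. The methyl group stays on the nitrogen and the furan ring stays on C6. Each of C9 and C8 gives up one hydrogen and keeps the other, and C4 keeps its own. So H9-C9 and C8-H8 break, and H9-H8 forms. C9-C4 and C6-C8 rise to double bonds, and C4-C6 drops to a single bond.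

The step drawn here, read from left to right, is a loss of dihydrogen from a five-membered ring (a 1,4-elimination across the ring).

Before any numbers, let us hear what one would expect from these structures alone. The forecaster reasoned that the electrons of the two breaking bonds and of the C4-C6 double bond would shift around the ring in a cycle. It expected no intermediate on the way, and it concluded that the path would run in one stage. The forecaster argued that both carbon-hydrogen bonds would have to stretch before the bond between the hydrogens gained strength. It reasoned that this would exact a penalty on the barrier, and it guessed a figure for that barrier. The forecaster expected H9-C9 to lengthen first, because C9 stood beside the unsubstituted end of the alkene. It expected H9-H8 to form only once both hydrogens were well separated from carbon. The forecaster pictured the bonds moving in one synchronized motion, so it judged that the transition state would sit midway.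

Now to the calculation. Two conventions come along with every number from here on. Unless something else is named, an energy here is an electronic energy at B3LYP-D3(BJ)/def2-SVP in the gas phase, and a barrier is counted from the minimum at the reactant end of the path. By bond order is meant the Wiberg bond order in the IAO basis.

Take the stretch of the path in which the bonds change, and keep your eye on the two hydrogens and the carbons that hold them. 4% into the stretch of the path in which the bonds change, the electronic energy at B3LYP-D3(BJ)/def2-SVP in the gas phase stands at 21.8 kcal/mol above the minimum at the reactant end of the path; H9-H8 is 1.66 Å long (bond order 0.05), H9-C9 is 1.20 Å long (0.84), C8-H8 is 1.19 Å long (0.85).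

Next comes the top of the climb. Where does it lie? The transition state lies at 36% of the stretch of the path in which the bonds change. And what do the three bonds look like at that spot? 36% into the stretch of the path in which the bonds change, the electronic energy at B3LYP-D3(BJ)/def2-SVP in the gas phase stands at 45.8 kcal/mol above the minimum at the reactant end of the path; H9-H8 is 1.12 Å long (bond order 0.39), H9-C9 is 1.51 Å long (0.47), C8-H8 is 1.49 Å long (0.49). H9-C9 and C8-H8 are about equally far along at the transition state. On where this saddle point sits, the blind forecast that the transition state would be central holds: judged by how far the bond changes have come, the transition state is central.

How high is that saddle point? The calculation finds a 45.8 kcal/mol barrier in electronic energy above the minimum at the reactant end of the path at B3LYP-D3(BJ)/def2-SVP in the gas phase. Beside it stands a 48.0 kcal/mol barrier in electronic energy above the minimum at the reactant end of the path at ωB97M-V/def2-TZVP//B3LYP-D3(BJ)/def2-SVP in the gas phase. As for the height of the climb, the blind forecast of 43.0 kcal/mol for the barrier in electronic energy above the minimum at the reactant end of the path at B3LYP-D3(BJ)/def2-SVP in the gas phase lies 2.8 kcal/mol under the calculated value.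

Now the question of sequence. Do the three bonds around the hydrogens change one after the other? Each bond has its own midpoint to read. H9-C9 reaches half of its change at 36% of the stretch of the path in which the bonds change, C8-H8 reaches half of its change at 37% of that stretch, and H9-H8 reaches half of its change at 41% of that stretch. Put into words, along the path H9-C9 and C8-H8 change together, and along the path C8-H8 and H9-H8 change together. Regarding the order, the blind forecast that H9-C9 would change before H9-H8 along the path does not hold: along the path H9-C9 and H9-H8 change together. The forecast that the path would run in one stage holds: the path has a single stage.

The last place to visit lies past the saddle point, where the same three bonds can be read once more. 77% into the stretch of the path in which the bonds change, the electronic energy at B3LYP-D3(BJ)/def2-SVP in the gas phase stands at 25.1 kcal/mol above the minimum at the reactant end of the path; H9-H8 is 0.78 Å long (bond order 0.87), H9-C9 is 1.95 Å long (0.09), C8-H8 is 1.92 Å long (0.09). At 77% of that stretch the path is not yet at its end: the energy there lies 22.0 kcal/mol above the minimum at the product end of the path. The calculation gives a reaction energy in electronic energy between the minima at the two ends of the path at B3LYP-D3(BJ)/def2-SVP in the gas phase that comes to 3.1 kcal/mol.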